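`C/[C:8](=[CH:7]/[C:5](c1cc(F)cc(F)c1)=[O:4])[O:9][SiH3:3]`

Let us start with what the drawing gives us. The silyl group, silicon with three hydrogens, sits on O9, and O9 sits on C8, which also carries a methyl group. C8 is double-bonded to C7, a carbon with one hydrogen. C7 is joined to C5, which bears the difluorinated aryl ring and is double-bonded to O4. We write the step out in full: `C/[C:8](=[CH:7]/[C:5](c1cc(F)cc(F)c1)=[O:4])[O:9][SiH3:3]>>C[C:8](/[CH:7]=[C:5](/c1cc(F)cc(F)c1)[O:4][SiH3:3])=[O:9]`.

The step drawn here, read from left to right, is a 1,5-shift of a silyl group between the two oxygens of a silyl enol ether of a 1,3-dicarbonyl compound.

On the board, the O4-Si3 bond forms and the O9-Si3 bond breaks. C5-C7 rises to a double bond and C8-O9 rises to a double bond. O4-C5 drops to a single bond and C7-C8 drops to a single bond.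

How high should this climb be? The forecaster pictured silicon bound to both oxygens at once in the transition state. It reasoned that silicon would tolerate such an arrangement. It also argued that the two partial bonds would recover much of the strength of the silicon-oxygen bonds. The pi system should simply relocate with its conjugation kept, and the migrating group would stay on the molecule throughout.

And the two ends? The forecaster reasoned that an aryl ketone should be favoured over an aryl enol ether. It expected the carbonyl to gain more from the aryl ring than an enol ether double bond would. The product should lie slightly uphill of the reactant. The fluorines should temper that preference, so the step should stay close to thermoneutral.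

Now we need energies on the board. What follows is electronic energy at ωB97M-V/def2-TZVP on geometries from B3LYP-D3(BJ)/def2-SVP in the gas phase wherever nothing else is named, with each barrier counted from the reactant at its lowest located minimum.

For the climb to the saddle point, the calculation arrives at a barrier in electronic energy above the reactant at its lowest located minimum at ωB97M-V/def2-TZVP//B3LYP-D3(BJ)/def2-SVP in the gas phase that comes to 4.9 kcal/mol. The blind forecast of 17.0 kcal/mol for the barrier in electronic energy above the reactant at its lowest located minimum at ωB97M-V/def2-TZVP//B3LYP-D3(BJ)/def2-SVP in the gas phase was 12.1 kcal/mol too high.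

We can also move the zero, and then we write down a barrier in electronic energy above the minimum at the reactant end of the path at ωB97M-V/def2-TZVP//B3LYP-D3(BJ)/def2-SVP in the gas phase that comes to 4.9 kcal/mol.

Next we keep the geometries and change the method. Side by side, the barrier in electronic energy above the reactant at its lowest located minimum in the gas phase, always with the saddle point and the minima on both sides as optimised at B3LYP-D3(BJ)/def2-SVP, comes to 4.8 kcal/mol at B3LYP-D3(BJ)/def2-SVP, 3.7 kcal/mol at PBE0-D3(BJ)/def2-SVP, 3.6 kcal/mol at PBE0-D3(BJ)/def2-TZVP, 5.3 kcal/mol at ωB97X-D/def2-SVP and 4.9 kcal/mol at ωB97M-V/def2-TZVP. Take the first swap of functional: going from B3LYP-D3(BJ)/def2-SVP to PBE0-D3(BJ)/def2-SVP//B3LYP-D3(BJ)/def2-SVP, in electronic energy in the gas phase, lowers the barrier, counted from the reactant at its lowest located minimum, by 1.1 kcal/mol. Staying with that functional and changing the basis set, going from B3LYP-D3(BJ)/def2-SVP to PBE0-D3(BJ)/def2-TZVP//B3LYP-D3(BJ)/def2-SVP, in electronic energy in the gas phase, lowers the barrier, counted from the reactant at its lowest located minimum, by 1.2 kcal/mol. For the remaining functional on our list, going from B3LYP-D3(BJ)/def2-SVP to ωB97X-D/def2-SVP//B3LYP-D3(BJ)/def2-SVP, in electronic energy in the gas phase, moves the barrier, counted from the reactant at its lowest located minimum, by 0.5 kcal/mol, which counts as about the same.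

Last, we surround the molecule with a continuum. In the first case, going from the gas phase to a conductor-like polarizable continuum model of acetonitrile at B3LYP-D3(BJ)/def2-SVP, in electronic energy, lowers the barrier, counted from the reactant at its lowest located minimum, by 1.3 kcal/mol. With the second model for that solvent, going from the gas phase to the SMD (solvation model based on density) continuum model of acetonitrile at B3LYP-D3(BJ)/def2-SVP, in electronic energy, lowers the barrier, counted from the reactant at its lowest located minimum, by 1.6 kcal/mol. We then change the solvent: going from the gas phase to a conductor-like polarizable continuum model of toluene at B3LYP-D3(BJ)/def2-SVP, in electronic energy, moves the barrier, counted from the reactant at its lowest located minimum, by 0.7 kcal/mol, which counts as about the same. Its companion model completes the set, and going from the gas phase to the SMD (solvation model based on density) continuum model of toluene at B3LYP-D3(BJ)/def2-SVP, in electronic energy, moves the barrier, counted from the reactant at its lowest located minimum, by 0.6 kcal/mol, which counts as about the same.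

So where does the step lead? The path ends with a reaction energy of 0.3 kcal/mol in electronic energy between the minima at the two ends of the path at ωB97M-V/def2-TZVP//B3LYP-D3(BJ)/def2-SVP in the gas phase. The separated molecules give a reaction energy of 0.3 kcal/mol in electronic energy between the separate, relaxed molecules of the two sides at ωB97M-V/def2-TZVP//B3LYP-D3(BJ)/def2-SVP in the gas phase. The geometry's own method gives a reaction energy of 0.6 kcal/mol in electronic energy between the minima at the two ends of the path at B3LYP-D3(BJ)/def2-SVP in the gas phase. The blind forecast of 1.5 kcal/mol for the reaction energy in electronic energy between the separate, relaxed molecules of the two sides at ωB97M-V/def2-TZVP//B3LYP-D3(BJ)/def2-SVP in the gas phase was 1.2 kcal/mol too high, which counts as a hit.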